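The forecaster had before it only the drawn structures, the list of bonds that change, and the method to be used; no energy, length or bond order from the calculation was available to it. The reactant is `C[CH:2](N)[NH:9][CH:3](O)[CH2:4]C`. In it, C2 bears a methyl group, an amino group and H2. N9 joins C2 to C3. C3 carries a hydroxyl group and the ethyl group that begins at C4. The products are `C/[C:2](N)=[NH+:9]\[CH-:3]O` and ethane, `C[CH3:4]`. Read from these drawings, C2-H2 breaks, C3-C4 breaks and C4-H2 forms. The fragment that remains is drawn with a positive formal charge on N9 and a negative one on C3. The reacting atoms H2, C2, N9, C3 and C4 form a ring of five atoms at the transition state.

From this the forecaster reasoned that the hydrogen would have to cross a tight five-membered array, in which the breaking and forming bonds to H2 should be poorly aligned. It thought that the remaining fragment would carry separated charges, and it expected such separation to be costly without a surrounding medium. The forecaster judged that the amino and hydroxyl groups could steady the emerging charges to some degree, but it thought that this help would not offset the cost of cleaving a carbon-carbon single bond. On the barrier it therefore expected a very high value. The forecaster argued that a step so costly in energy should have a late transition state. In that structure it expected the carbon-carbon bond to be largely gone, and it pictured the hydrogen as already close to its new carbon.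

The geometry of the saddle point comes before any energy. The optimised structure has a C4-H2 distance of 1.50 Å at the transition state, against a C4-H2 distance of 1.10 Å at the product end of the path. The blind forecast of 1.45 Å for C4-H2 at the transition state was 0.05 Å too short, which counts as a hit. For the bond that releases the ethyl group, the path starts with a C3-C4 distance of 1.54 Å at the reactant end of the path and reaches a C3-C4 distance of 2.62 Å at the transition state. On this separation, the forecast of 2.20 Å for C3-C4 was 0.42 Å too short. The third bond of the set shows a C2-H2 distance of 1.11 Å at the reactant end of the path and a C2-H2 distance of 1.33 Å at the transition state. The saddle point is characterised by a single imaginary frequency of 1215i cm-1. Within that mode, C4-H2 makes up 53% of the stretching of the three forming and breaking bonds in the imaginary mode, and C2-H2 makes up 47% of the stretching of the three forming and breaking bonds in the imaginary mode.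

How far has each bond come at this point? As a convention for what follows, the charges are IAO charges and the bond orders are of Wiberg's kind, in the IAO basis, at B3LYP-D3(BJ)/def2-SVP. In these terms, C4-H2 has covered 44% of the way to its product bond order at the transition state, while C3-C4 has covered 70% of the way to its product bond order. For the bond that gives up the hydrogen, C2-H2 has covered 43% of the way to its product bond order. In the calculation, on average the three forming and breaking bonds stand at 52% of their change in bond order. Concerning the place of the saddle point on the path, the blind forecast that the transition state would be late does not hold: the transition state is central.

What remains is the height of the climb. As to the convention, what follows is electronic energy at M06-2X/def2-TZVP on geometries from B3LYP-D3(BJ)/def2-SVP in the gas phase wherever nothing else is named, with each barrier counted from the minimum at the reactant end of the path. The fragmentation has a 52.6 kcal/mol reaction energy in electronic energy between the minima at the two ends of the path at M06-2X/def2-TZVP//B3LYP-D3(BJ)/def2-SVP in the gas phase. The calculation finds an 86.5 kcal/mol barrier in electronic energy above the minimum at the reactant end of the path at M06-2X/def2-TZVP//B3LYP-D3(BJ)/def2-SVP in the gas phase. The blind forecast of 68.0 kcal/mol for the barrier in electronic energy above the minimum at the reactant end of the path at M06-2X/def2-TZVP//B3LYP-D3(BJ)/def2-SVP in the gas phase was 18.5 kcal/mol too low.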